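Here is our case for today. The forecaster could see the structures, the level, the medium and the bonds that change; it could see no number of the calculation. You start from the same place. Look at the reaction as drawn: `[N-:2]=[N+:7]=[O:3].C[Si](C)(C)CC[C:5]#[CH:8]>>C[Si](C)(C)CC[c:5]1[n:2][n:7][o:3][cH:8]1`. The step drawn here, read from left to right, is a 1,3-dipolar cycloaddition of nitrous oxide to an alkyne. Partner A is `[N-:2]=[N+:7]=[O:3]`, which bears N2, O3 and N7, and partner B is `[CH:8]#[C:5]CC[Si](C)(C)C`, which bears C5 and C8.

What can you read off the drawing? Two bonds form, N2-C5 and O3-C8. The product ring holds five atoms: C5, N2, N7, O3 and C8. In the product, C5 still carries the two-carbon chain that ends in the trimethylsilyl group.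

What would you say from that alone? The forecaster reasoned that nitrous oxide would be a reluctant dipole. It thought that the linear framework would have to bend before the new bonds could take hold. The forecaster inferred the height of the barrier from that reluctance.

Which end should bond more readily? The forecaster argued that N2 would be the more reactive terminus and that C5 would be the reachable partner for it. It expected N2-C5 to be the shorter forming bond at the transition state. The forecaster judged that the oxygen end would be the poorer nucleophile, with O3-C8 expected to stay the longer contact.

And the position of the transition state on the path? The forecaster thought that the ring formed would be fragile and that the reaction would be only modestly exothermic. It expected a central transition state, neither early nor late.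

Now you leave the reasoning and open the calculation. How does the path run? The path runs in one stage. The saddle point has a single imaginary frequency of 485i cm-1, and its reacting atoms form a ring of five atoms.

How close have the partners come? At the nitrogen end, the optimised structure has an N2-C5 distance of 2.04 Å at the transition state. The forecast of 2.20 Å for N2-C5 was 0.16 Å too long. At the oxygen end, the same structure has an O3-C8 distance of 2.12 Å. The forecast of 2.45 Å for O3-C8 was 0.33 Å too long. For scale, the closed ring has an N2-C5 distance of 1.38 Å at the product end of the path and an O3-C8 distance of 1.33 Å.

Lengths alone leave you with a question about bonding. From here on, bond orders are Wiberg bond orders in the IAO basis and charges are IAO charges, at B3LYP-D3(BJ)/def2-SVP. The bonds the partners bring along show an O3-N7 bond order of 1.43 at the transition state, an N7-N2 bond order of 2.12 and a C8-C5 bond order of 2.47. And the two new bonds? The bond order of O3-C8 at the transition state, 0.29, is smaller than that of N2-C5, 0.37. How far have they come along their way? O3-C8 has made 25% of its change in bond order at the transition state, and N2-C5 has made 30% of its change in bond order. The two forming bonds have made 27% of their change in bond order on average. The blind forecast that the transition state would be central does not hold: the transition state is early.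

Which way has charge moved? Partner B has given up 0.11 e of charge at the transition state, and partner A has taken up 0.11 e of charge at the transition state. On the orbital side, the gap from the HOMO of partner B to the LUMO of partner A at B3LYP-D3(BJ)/def2-SVP, 6.6 eV, is smaller than the gap from the HOMO of partner A to the LUMO of partner B at B3LYP-D3(BJ)/def2-SVP, 10.3 eV.

What does it cost to reach this shape? What follows is electronic energy at ωB97X-D/def2-TZVP on geometries from B3LYP-D3(BJ)/def2-SVP in the gas phase, with each barrier counted from the separated molecules, wherever nothing else is named. Partner A needs 30.6 kcal/mol of electronic energy to distort partner A into its transition-state shape at B3LYP-D3(BJ)/def2-SVP in the gas phase. Partner B needs 8.7 kcal/mol of electronic energy to distort partner B into its transition-state shape at B3LYP-D3(BJ)/def2-SVP in the gas phase. Once distorted, the two meet with an electronic interaction energy of -16.3 kcal/mol between the two distorted partners at the transition state at B3LYP-D3(BJ)/def2-SVP in the gas phase.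

How high is the climb, then? The first figure is a barrier of 23.1 kcal/mol in electronic energy above the separated molecules at B3LYP-D3(BJ)/def2-SVP in the gas phase. The second figure is a barrier of 31.2 kcal/mol in electronic energy above the separated molecules at ωB97X-D/def2-TZVP//B3LYP-D3(BJ)/def2-SVP in the gas phase. The blind forecast of 28.0 kcal/mol for the barrier in electronic energy above the separated molecules at ωB97X-D/def2-TZVP//B3LYP-D3(BJ)/def2-SVP in the gas phase was 3.2 kcal/mol too low.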